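The ring of atoms in which the bonds change is closed in the step `C[CH:7]=[N+:9]=[N-:8].[CH2:6]=[S:4]>>C[C@@H:7]1[N:9]=[N:8][CH2:6][S:4]1`. The step drawn here, read from left to right, is a 1,3-dipolar cycloaddition of a diazo compound to a thiocarbonyl group. Two molecules stand on the left side. The diazo compound `C[CH:7]=[N+:9]=[N-:8]` holds the chain C7, N9 and N8, with a formal positive charge on the central N9 and a formal negative charge on the terminal N8. The thiocarbonyl compound `[CH2:6]=[S:4]` has a double bond between C6 and S4. One molecule stands on the right side: `C[C@@H:7]1[N:9]=[N:8][CH2:6][S:4]1`, a five-membered ring of S4, C7, N9, N8 and C6 that carries no formal charges. Two bonds are new on the product side: C7-S4 joins the diazo carbon to sulfur, and N8-C6 joins the terminal nitrogen to the thiocarbonyl carbon. C7-N9 drops to a single bond, and S4-C6 drops to a single bond. A methyl group and a hydrogen sit on C7, which is a stereocentre with one configuration in the product as drawn, and two hydrogens sit on C6. Each reaction energy is the difference between the separate, relaxed molecules of the two sides: what the product side has, less what the reactant side has; in this class two molecules become one; a single level serves throughout, B3LYP-D3(BJ)/def2-SVP in the gas phase, for geometries and harmonic frequencies too; 298.15 K, every species an ideal gas at 1 atm. For this step the calculation gives a reaction energy of -38.4 kcal/mol in electronic energy and of -21.4 kcal/mol in free energy: its correction is +17.0 kcal/mol. Two molecules end as one, so free motion has turned into vibration: the entropy term alone comes to +13.6 kcal/mol; beside the entropy term stands +3.4 kcal/mol of zero-point energy and thermal enthalpy. Whatever the class, over 22,021 computed steps in which two molecules become one, the largest with 28 non-hydrogen atoms, the median correction is +18.1 kcal/mol, four in five from +16.1 kcal/mol to +19.7 kcal/mol; for a similar step of a class not counted here: add 18.1 kcal/mol to its electronic reaction energy; margin 2.0 kcal/mol. That count is mostly of cycloadditions, though, and a whole class of any kind can lie outside its margin, often at about 15 kcal/mol. Counting this class alone, 71 steps give a median correction of +17.6 kcal/mol, four in five between +16.5 kcal/mol and +18.5 kcal/mol; the step told here stands inside that range. With the class known, add 17.6 kcal/mol to a further step's electronic reaction energy to get the one in free energy, with a margin of 1.1 kcal/mol, as far as that range reaches from the median; the margins told here describe the correction's spread, not the reaction energy's accuracy. For this step the coarser estimate is -20.3 kcal/mol, the computed value -21.4 kcal/mol: 1.1 kcal/mol away, inside the coarser rule's margin of 2.0 kcal/mol. With the class's median instead, -38.4 kcal/mol plus 17.6 kcal/mol makes -20.8 kcal/mol, 0.6 kcal/mol away from the computed -21.4 kcal/mol, inside the class's margin of 1.1 kcal/mol; on this step the class's rule is the closer of the two.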